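`CC(N)[C:1](=[O:2])[CH:8](C)[OH:7]`

Which bonds have to be made and broken among C1, O2, C8, O7, H7 and H8 in `CC(N)[C:1](=[O:2])[CH:8](C)[OH:7]>>CC(N)[CH:1]([OH:2])[C:8](C)=[O:7]`? A class here gathers steps in which the same bonds change; in this step a carbon-hydrogen bond forms, a hydrogen-oxygen bond forms, a carbon-hydrogen bond breaks, a hydrogen-oxygen bond breaks, a carbon-oxygen single bond becomes a double bond and a carbon-oxygen double bond becomes a single bond; its fellow members are steps that start from one molecule, from two public data sets, recomputed here. In the steps of one class the same bonds change and the same ones share an atom; the members have at most 10 non-hydrogen atoms.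

Which change is which, by label? C1-H8 and O2-H7 form, while C8-H8 and O7-H7 break. C8-O7 rises to a double bond, and C1-O2 drops to a single bond.

What is the reactant? It is a neutral ketone on an open chain of five carbons. C1 is the ketone carbon and O2 its oxygen. C1 is bonded directly to C8 on one side and, on the other, to a carbon that bears an amino group, a methyl group and a hydrogen.

What sits at C8? This carbon bears a methyl group, H8 and the hydroxyl oxygen O7, and O7 bears H7. The reacting atoms are therefore the ketone group, the carbon next to it, and that carbon's hydroxyl group and hydrogen.

What is new in the product? C1 bears the former H8 and the hydroxyl group O2-H7, and C8, with its methyl group, is the new ketone carbon, with O7 as its oxygen. The product is an isomer of the reactant and is also neutral.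

What do the reacting atoms form at the saddle point? There C1, O2, H7, O7, C8 and H8 form a ring of six atoms.

The two barriers are taken from the minimum at the reactant end of the path; one level serves throughout, B3LYP-D3(BJ)/def2-SVP, for geometries and harmonic frequencies too; free energies are for an ideal gas at 1 atm, 298.15 K; in this class one molecule passes through the saddle point. From electronic to Gibbs free energy a barrier adds three changes: zero-point energy, thermal enthalpy, and entropy times minus the temperature. A correction of -2.8 kcal/mol leads from this step's barrier of 38.8 kcal/mol in electronic energy to 36.0 kcal/mol in free energy. 76 steps counted for the class: a median correction of -3.2 kcal/mol, four in five between -4.3 kcal/mol and -2.5 kcal/mol; this step's correction lies inside that range. To estimate a further step of this class, take 3.2 kcal/mol off its electronic barrier and expect to be within 1.1 kcal/mol, as for at least four in five counted steps. Here: 38.8 kcal/mol less 3.2 kcal/mol leaves 35.6 kcal/mol, against 36.0 kcal/mol computed: 0.4 kcal/mol apart, inside the margin.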